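Question: how high is the barrier when `[NH2+:1]=[C-:8]C(=O)O` adds to `[H]/[N:2]=[CH:4]/[NH2:9]` to give `[H]/N=C(\C(=O)O)C(N)N`, and where does the transferring proton sit at the transition state?

The forecaster thought on seeing the structures that one molecule would deliver both a nucleophilic carbon and an acidic proton to the other. It reasoned that C8 would attack C4, and it reasoned that H1 would pass from N1 to N2 within the same transition state. The forecaster pictured the charge-separated reactant as high in energy, and it expected the neutral product with its additional carbon-carbon bond to lie well below it. The forecaster inferred that the step should be strongly downhill, so that the saddle point should come early. The forecaster argued that some barrier would remain, since the two nitrogen lone pairs should make C4 a weak electrophile, though it was mistaken to count both, as only the lone pair on N9 donates into the C=N bond. It reasoned that the carboxyl group on C8 should make that carbon less nucleophilic and should add to the barrier. For the proton, the forecaster expected H1 to stay mostly bound to N1 at the saddle point, only slightly stretched. The forecaster thought that the contact from H1 to N2 would still be long there, with the proton expected to have covered a small part of its way.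

The drawn structures fix what has to happen. To name the two molecules, partner A is `[NH2+:1]=[C-:8]C(=O)O`, which bears N1, H1 and C8, and partner B is `[H]/[N:2]=[CH:4]/[NH2:9]`, which bears N2, C4 and N9. C4-C8 forms, N2-H1 forms and N1-H1 breaks. The atoms N1, C8, C4, N2 and H1 make up the ring of five atoms in which all this takes place. In the product C4 carries two amino groups and one hydrogen, while C8 keeps the carboxyl group and a double bond to N1.

The geometry comes next. At the saddle point the calculation gives lengths of 2.34 Å for C4-C8 and 1.28 Å for N2-H1 and 1.30 Å for N1-H1 at the transition state. For the proton's two contacts, N2-H1 at the transition state, 1.28 Å, and N1-H1, 1.30 Å, are about the same. The endpoints give the scale: the calculation finds N1-H1 measuring 1.06 Å at the reactant end of the path, and it finds N2-H1 measuring 1.02 Å at the product end of the path and C4-C8 measuring 1.53 Å. The motion across the saddle point is described by a single imaginary frequency of 1198i cm-1. Within that mode, of the stretching of the three forming and breaking bonds in the imaginary mode, N2-H1 makes up 50%, and of the stretching of the three forming and breaking bonds in the imaginary mode, C4-C8 makes up 0%.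

How far have the bonds changed? A convention is needed: bond orders are Wiberg bond orders in the IAO basis and charges are IAO charges, at B3LYP-D3(BJ)/def2-SVP. By this count, the calculation finds that N1-H1 has made 40% of its change in bond order at the transition state and that N2-H1 has made 39% of its change in bond order. For the carbon-carbon contact, C4-C8 has made 28% of its change in bond order. Over all of them, the three forming and breaking bonds have made 36% of their change in bond order on average. As for the course of the path, along the path the bonds change in one stage.

Now the energy, again with its convention: unless something else is named, an energy here is an electronic energy at ωB97M-V/def2-TZVP on geometries from B3LYP-D3(BJ)/def2-SVP in the gas phase, and a barrier is counted from the separated molecules. The calculation gives a 7.4 kcal/mol barrier in electronic energy above the separated molecules at ωB97M-V/def2-TZVP//B3LYP-D3(BJ)/def2-SVP in the gas phase. How this height depends on the method is also known: on this one geometry the barrier in electronic energy above the separated molecules in the gas phase comes to -0.7 kcal/mol at B3LYP-D3(BJ)/def2-SVP, 5.7 kcal/mol at M06-2X/def2-TZVP and 7.4 kcal/mol at ωB97M-V/def2-TZVP. Splitting the height into parts, the calculation finds that the 32.5 kcal/mol of electronic energy to distort partner A, the 4.7 kcal/mol of electronic energy to distort partner B and the electronic interaction energy of -37.9 kcal/mol between them add up to the barrier of -0.7 kcal/mol in electronic energy above the separated molecules at B3LYP-D3(BJ)/def2-SVP in the gas phase.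

The verdicts come guess by guess. On the height: the blind forecast of 15.0 kcal/mol for the barrier in electronic energy above the separated molecules at ωB97M-V/def2-TZVP//B3LYP-D3(BJ)/def2-SVP in the gas phase came out 7.6 kcal/mol too high. On the place of the saddle point: the blind forecast that the transition state would be early holds: the saddle point is early. On the bond that the proton leaves: the blind forecast of 1.16 Å for N1-H1 at the transition state came out 0.14 Å too short, which counts as a hit. On the bond that the proton makes: the forecast of 1.50 Å for N2-H1 came out 0.22 Å too long.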